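`COc1cs[c:7]([N:3]=[N+:4]=[N-:5])[n:8]1`

You want N8-N5, C7-N3 and C7-N8 in view as you read this reaction: `COc1cs[c:7]([N:3]=[N+:4]=[N-:5])[n:8]1>>COc1cs[c:7]2[n:3][n:4][n:5][n:8]12`. The step drawn here, read from left to right, is an azide-tetrazole ring closure. What has to be made? One bond, N8-N5, and no bond breaks as drawn. What is the reactant? It is a thiazole, a five-membered ring of sulfur, N8 and three carbons, with a methoxy group on the carbon next to N8 and a hydrogen on the carbon next to sulfur. C7 stands between sulfur and N8 and carries the azide chain through N3. That chain runs N3, N4, N5, with a formal positive charge on N4 and a formal negative charge on the terminal N5. Where does N5 have to reach? To N8, the ring nitrogen beside C7. C7-N3 gains double-bond character and C7-N8 drops to a single bond. The product carries no formal charges. Its new ring is a tetrazole of C7, N3, N4, N5 and N8, fused to the thiazole along C7-N8, and N8 now bears three ring bonds, to C7, N5 and the methoxy-bearing carbon. Gas phase, electronic energies, barriers from the reactant at its lowest located minimum; the geometries come from B3LYP-D3(BJ)/def2-SVP. At M06-2X/def2-TZVP this step's barrier is 27.4 kcal/mol, at ωB97M-V/def2-TZVP 23.5 kcal/mol: a move by -3.9 kcal/mol. Its class, 430 steps computed alike, has a median of -3.4 kcal/mol for that change, with eight of ten from -3.6 kcal/mol to -2.9 kcal/mol: this step lies under the lower end of that span. The ωB97M-V/def2-TZVP barrier of a next step computed alike is estimated from its M06-2X/def2-TZVP barrier by adding the class's median, and 0.5 kcal/mol is the allowance: it held in eight of ten or more of these steps. With nothing added this step's barrier at M06-2X/def2-TZVP lies 3.9 kcal/mol from the one at ωB97M-V/def2-TZVP; the class's median brings it to 24.0 kcal/mol, which is 0.5 kcal/mol off: within the allowance; the allowance is the greater distance from the median to an end of the span, so a step past the end nearer the median may still lie within it. This step is itself among the 430 steps counted.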